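`C[C:6]1=[CH:2][CH2:7][S:10](=O)(=O)[CH2:4][CH:9]=[C:8]1c1ncco1>>C/[C:6]([CH:2]=[CH2:7])=[C:8](\c1ncco1)[CH:9]=[CH2:4].O=[S:10]=O`

`C[C:6]1=[CH:2][CH2:7][S:10](=O)(=O)[CH2:4][CH:9]=[C:8]1C#N>>C/[C:6]([CH:2]=[CH2:7])=[C:8](\C#N)[CH:9]=[CH2:4].O=[S:10]=O`

One class holds both reactions shown: taken from left to right as drawn, either one is a cheletropic loss of sulfur dioxide from a 2,7-dihydrothiepine 1,1-dioxide to a hexa-1,3,5-triene whose middle double bond is cis along the chain.

The oxazol-2-yl member has an oxazol-2-yl group on C8, the cyano member has a cyano group there, and that is the single change between the two structures. What I note next about the bonds goes for both members. Left-hand side: one molecule, a seven-membered ring of six carbons and one sulfur, with two oxygens on the sulfur and a methyl group on one ring carbon. Going round the ring: C6, C2, C7, S10, C4, C9, C8, and back to C6. The methyl group is on C6. Right-hand side: two molecules, the open-chain triene and sulfur dioxide, which holds S10.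

Two bonds break: C7-S10 and C4-S10. Drawn on the right, no pair of atoms is joined that was not already joined on the left. C7-C2 rises to a double bond, C6-C8 rises to a double bond, and C9-C4 rises to a double bond. C2-C6 drops to a single bond, and C8-C9 drops to a single bond.

The changed group stands directly on C8 on both sides, so it sits on an atom whose bonds change. On the left C8 has its double bond to C9; on the right it has its double bond to C6. In the oxazol-2-yl member C8 is bonded to the ring carbon between the oxygen and the nitrogen of the group, and in the cyano member to the cyano carbon. On the left C9 and C4 stand between C8 and S10.

A difference of 1.0 kcal/mol or less is too close to call; above that, the lower reaction energy is the more negative or less positive one; either member's reaction energy is a difference between the separate, relaxed molecules of the two sides: right-hand side less left-hand side; neither the kind of energy nor the level changes: each number is an electronic reaction energy at B3LYP-D3(BJ)/def2-SVP; structures are not part of the comparison: reactants and products are the gas-phase ones in both media.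

For the reaction energy in the gas phase the calculation returns 18.9 kcal/mol for the oxazol-2-yl member and 10.4 kcal/mol for the cyano member: the cyano member is lower in reaction energy by 8.5 kcal/mol.

In a conductor-like polarizable continuum model of acetonitrile the reaction energy of the oxazol-2-yl member is 21.1 kcal/mol and that of the cyano member 13.3 kcal/mol; the two differ by 7.8 kcal/mol, with the cyano member the lower.

Subtracting the oxazol-2-yl member's reaction energy from the cyano member's gives the energy of a formal exchange: the cyano member's reaction forwards, the oxazol-2-yl member's backwards.

Putting the conductor-like model of acetonitrile in place of the gas phase shifts the oxazol-2-yl member's reaction energy by +2.2 kcal/mol and the cyano member's by +2.9 kcal/mol: the difference goes from -8.5 kcal/mol to -7.8 kcal/mol, a change of 0.7 kcal/mol.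

In this class, where 128 pairs of 92 reactions are counted, signs aside, the median is 3.0 kcal/mol for a reaction energy's shift and 0.4 kcal/mol for a difference's change, and 0.7 kcal/mol bounds the change in eight pairs out of ten; for the 82 pairs that can be ranked in the gas phase, the ranking in the conductor-like model of acetonitrile is the same in 70, reversed in none and too close to call in 12; this pair was itself counted.

If a further pair from the class is to be judged, take the difference as it stands in the gas phase and use that value in the conductor-like model of acetonitrile: eight pairs out of ten stay within 0.7 kcal/mol; the lower member stays the lower in 70 of 82 pairs that can be ranked; the 0.4 kcal/mol of a difference compares with 3.0 kcal/mol for a reaction energy on its own: at least double; whether the continuum model is right in itself, these counts do not say.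

This pair's own difference changes by 0.7 kcal/mol between the two settings, within the rule's 0.7 kcal/mol; in the gas phase as in the conductor-like model of acetonitrile, the lower reaction energy belongs to the cyano member.

How often such an estimate holds was counted on some computed cases of the class; for further cases it may hold less often.

With the geometries unchanged, a better level, ωB97M-V/def2-TZVP, gives gas-phase reaction energies of +26.4 kcal/mol for the oxazol-2-yl member and +18.4 kcal/mol for the cyano member.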